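Let us begin with what the forecaster has on the board: a drawing of the reactant, a drawing of the products, the list of bonds that change, the level and the medium. It has no number from the calculation, so every length and every energy in the forecast has to come from the structures alone.

We read the reactant `[CH:6]1=[CH:2][C@H:1](C2OCCO2)O[CH2:3]1` at the board. Its main ring has five members, one of them an oxygen. C1 and C3 flank that oxygen. C1 carries H1 and also a dioxolane ring, joined through the carbon between that ring's two oxygens. C3 carries H3, and C2 and C6 share the double bond. On the right of the arrow stand `[cH:6]1[cH:3]o[c:1](C2OCCO2)[cH:2]1` and a molecule of dihydrogen. So H1-H3 forms, while H1-C1 and C3-H3 break. C1-C2 and C6-C3 gain double-bond character, and C2-C6 drops to a single bond.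

As drawn, from left to right, this step is a loss of dihydrogen from a five-membered ring (a 1,4-elimination across the ring).

The forecaster reasoned that six electrons would move in a cycle. It expected the two carbon-hydrogen bonds and the old double bond to be consumed as the hydrogen-hydrogen bond and two new double bonds arose. The forecaster argued that the strong bond between the two hydrogens would have to be built while two carbon-hydrogen bonds were being broken. From this the forecaster inferred a height for the barrier. The forecaster pictured H1-C1 as stretched at the saddle point, and it pictured H1-H3 as already close to its final value. The forecaster reasoned that bond breaking and bond making would both have gone a good way, and it concluded that the transition state would be central.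

Now we turn to the calculation and begin at the saddle point itself. It has a single imaginary frequency of 1577i cm-1, and the path runs in one stage.

Take the bond that forms. The optimised structure has H1-H3 measuring 1.05 Å at the transition state. The forecast of 0.96 Å for H1-H3 is 0.09 Å shorter than the calculated value and counts as a hit. The same pair of atoms finishes with H1-H3 measuring 0.76 Å at the product end of the path.

Now the carbon that carries the dioxolane ring. Here we have H1-C1 measuring 1.11 Å at the reactant end of the path and H1-C1 measuring 1.51 Å at the transition state. The forecast of 1.50 Å for H1-C1 is 0.01 Å shorter than the calculated value and counts as a hit. At the other carbon we read C3-H3 measuring 1.11 Å at the reactant end of the path and C3-H3 measuring 1.51 Å at the transition state. H1-C1 at the transition state, 1.51 Å, and C3-H3, 1.51 Å, are about the same.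

To follow the electrons we need a scale, and here bond orders are Wiberg bond orders in the IAO basis and charges are IAO charges, at B3LYP-D3(BJ)/def2-SVP. For H1 we read 0.13 e on H1 at the reactant end of the path and then 0.01 e on H1 at the transition state. For H3 the pair is 0.13 e on H3 at the reactant end of the path and 0.01 e on H3 at the transition state. The two carbons come next, with 0.07 e on C1 at the reactant end of the path and 0.12 e on C1 at the transition state. Its partner across the oxygen has -0.03 e on C3 at the reactant end of the path and 0.01 e on C3 at the transition state.

The saddle point carries an H1-H3 bond order of 0.42, an H1-C1 bond order of 0.45 and a C3-H3 bond order of 0.46. Around the ring we find a C1-C2 bond order of 1.23, a C6-C3 bond order of 1.25 and a C2-C6 bond order of 1.63.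

What does the motion over the saddle look like? H1-H3 makes up 52% of the stretching of the three forming and breaking bonds in the imaginary mode, while H1-C1 makes up 24% of the stretching of the three forming and breaking bonds in the imaginary mode and C3-H3 makes up 25% of the stretching of the three forming and breaking bonds in the imaginary mode. Along the path H1-C1 and C3-H3 change together, and at the transition state, H1-C1 and C3-H3 are about equally far along. The step has a synchronicity of 0.95 at the transition state.

How far has each bond come? H1-H3 has made 43% of its change in bond order at the transition state. H1-C1 has made 51% of its change in bond order, and C3-H3 has made 50% of its change in bond order. On average the three forming and breaking bonds stand at 48% of their change in bond order. The blind forecast that the transition state would be central holds: the saddle point is central.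

That leaves the energy, and we fix one convention on the board: what follows is electronic energy at PBE0-D3(BJ)/def2-SVP on geometries from B3LYP-D3(BJ)/def2-SVP in the gas phase wherever nothing else is named, with each barrier counted from the reactant at its lowest located minimum. The two sides of the arrow stand apart by a 17.9 kcal/mol reaction energy in electronic energy between the separate, relaxed molecules of the two sides at PBE0-D3(BJ)/def2-SVP//B3LYP-D3(BJ)/def2-SVP in the gas phase.

Next, the surroundings. Going from the gas phase to the SMD (solvation model based on density) continuum model of acetonitrile at B3LYP-D3(BJ)/def2-SVP, in electronic energy, moves the barrier, counted from the reactant at its lowest located minimum, by 0.0 kcal/mol, which counts as about the same. Going from the gas phase to the SMD (solvation model based on density) continuum model of toluene at B3LYP-D3(BJ)/def2-SVP, in electronic energy, moves the barrier, counted from the reactant at its lowest located minimum, by 0.2 kcal/mol, which counts as about the same.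

The climb itself remains. With the saddle point and the minima on both sides kept as optimised at B3LYP-D3(BJ)/def2-SVP, the barrier in electronic energy above the reactant at its lowest located minimum in the gas phase comes to 53.5 kcal/mol at B3LYP-D3(BJ)/def2-SVP, 52.7 kcal/mol at PBE0-D3(BJ)/def2-TZVP, 56.3 kcal/mol at ωB97M-V/def2-TZVP, 56.6 kcal/mol at ωB97X-D/def2-SVP and 52.4 kcal/mol at PBE0-D3(BJ)/def2-SVP. The blind forecast of 51.0 kcal/mol for the barrier in electronic energy above the reactant at its lowest located minimum at PBE0-D3(BJ)/def2-SVP//B3LYP-D3(BJ)/def2-SVP in the gas phase lies 1.4 kcal/mol under the calculated value and counts as a hit.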